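`c12c(N([C:5]([N:2]3[CH2:9][CH2:7][CH:4]([CH2:6][CH2:3]3)[c:8]3nnc(C)n3C)=[O:1])CCC1)cccc2`

Start with the rings, and your question about the middle ring will answer itself in order. A triazole ring, with a methyl group on a carbon and another on a nitrogen, hangs by the C8-C4 bond from a piperidine ring. The piperidine nitrogen N2 is tied through the carbonyl carbon C5 to the ring nitrogen of a tetrahydroquinoline, where a saturated ring is fused to a benzene ring. Here is the whole molecule: `c12c(N([C:5]([N:2]3[CH2:9][CH2:7][CH:4]([CH2:6][CH2:3]3)[c:8]3nnc(C)n3C)=[O:1])CCC1)cccc2`. The part that moves is C6-C3-N2-C9-C7-C4.

No bond forms or breaks: this is a piperidine ring passing out of its chair. Look at what that ring carries: C4 holds the triazole and a hydrogen, and across the ring N2 holds the urea unit of C5 and its oxygen O1. OrbMol v2 (a neural network potential) gave both energies and geometries. The drawing leaves several things open. Which way does the triazole point at the start? Is that chair the lower of the pair? Where does the ring go from there? Does N2 stay pyramidal or go flat on the way? How deep does the ring pucker? How far does the urea unit turn about N2-C5? What does the trip cost?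

In the chair, C8 on C4 is axial. The path starts from this chair, which need not be the lower one. A chair stands at the start and a boat-like form at the end. The step ends short of the inverted chair, which was left out. Now read the three points, atom by atom. In the chair the total of the bond angles around N2 is about 350°, at the transition state 358°, in the boat-like form about 355°. In the chair the ring's puckering amplitude is 0.56 Å, at the transition state 0.60 Å, in the boat-like form 0.73 Å. At the transition state the twist about N2-C5 (zero when flat) comes to about 5°. The potential was fitted to ωB97M-V/def2-TZVPD. Now for the cost of the trip. Gas-phase electronic energy is meant, measured from the starting minimum. The ring crosses a barrier of 7.9 kcal/mol on its way out of the chair. The path started from a single initial conformer. The second minimum sits 3.8 kcal/mol above the first, and the boat-like form faces a barrier of 4.1 kcal/mol for the way back.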